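A: How high is the barrier in this rhodium step?

B: Take the drawing first: `[RhH:1]<-1(<-[C-:3]#[O+])(<-[C-]#[O+])(<-[P](C)(C)C)<-[CH:4](=[CH2:5]1)[C@@](N(C(=O)c1cccnc1)C1CC1)(C(NCC=C)=O)CC>>[Rh:1](<-[C-:3]#[O+])(<-[C-]#[O+])(<-[P](C)(C)C)[C@@H:4]([CH3:5])[C@@](CC)(N(C1CC1)C(c1cccnc1)=O)C(=O)NCC=C`

A: What sits on the metal?

B: The ligands on Rh1 at the start include trimethylphosphine and two carbon monoxide ligands. H1 also sits on Rh1, and the alkene holds it side-on through C4 and C5. C4 carries a fully substituted carbon with an ethyl group, an allyl amide and a nitrogen bearing a cyclopropyl ring and a nicotinoyl group.

A: What happens to the hydrogen and the alkene?

B: The drawing shows an insertion of an alkene into a rhodium-hydrogen bond that gives the branched alkyl.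

A: Which bonds change?

B: By the drawing, C5-H1 forms, and Rh1-H1 and Rh1-C5 break. The alkene starts turned across the bond from Rh1 to H1 and must line up on the way.

A: Where do the figures come from?

B: Both energies and geometries stem from the neural network potential OrbMol v2.

A: Which form of the complex went in?

B: One arrangement of the ligands was computed.

A: How much of the cycle does that cover?

B: This is one step of the cycle, from a complex taken as formed.

A: Was there a forecast beforehand?

B: The forecaster had the kind of step, the drawing and a short note on the start, and no number. It took the start for a saturated hydride and reasoned that the alkene first had to turn into the plane of the metal-hydrogen bond, giving up much of its back-donation from a metal already drained by the carbonyls, so that a good part of the barrier was paid before any transfer. The transfer itself it thought easy for rhodium, with a mobile hydride and a compact saddle point. As the metal stayed on C4, the substituted carbon there pressed against the phosphine and the carbonyls, and it put the barrier above that of a simple alkene. It judged the product an unsaturated alkyl with only weak help from an agostic contact or a nearby amide oxygen, its new carbon-hydrogen bond offset by lost coordination and strain, and it called the step slightly uphill. At the saddle point it pictured the metal-hydrogen bond only modestly stretched and the forming bond still long, with the hydrogen largely on the metal.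

A: And the calculation?

B: OrbMol v2 imitates ωB97M-V/def2-TZVPD; a small network taught at that level on similar steps corrected its electronic energies. Electronic energies include no zero-point energy, and a hydrogen moves in this step. The measure is gas-phase electronic energy, from the starting minimum. This step has an activation barrier of 15.5 kcal/mol. The path began from one initial conformer. The guess for the barrier, 14.0 kcal/mol, lay 1.5 kcal/mol too low. The step ends 7.7 kcal/mol below its start. That leaves 23.2 kcal/mol for the reverse step. The guess for end minus start, 3.0 kcal/mol, was 10.7 kcal/mol too high.

A: What does the geometry give?

B: Rh1-C5 is 2.25 Å at the transition state, and Rh1-C4 stands at 2.19 Å at the saddle. At the saddle point C4-C5 reads 1.42 Å; it is 1.40 Å in the reactant form and 1.53 Å in the product form. At the saddle point the angle C4-Rh1-H1 comes to 78°, and the angle Rh1-H1-C5 is 89° at the saddle. In the reactant form Rh1-C3 is 1.93 Å, at the transition state 1.89 Å. In the reactant form Rh1-H1 is 1.56 Å, at the saddle point 1.62 Å. On Rh1-H1 at the saddle point the forecaster named 1.63 Å, which is 0.01 Å too long. At the saddle point C5-H1 is 1.60 Å, in the product form 1.09 Å. The guess of 1.70 Å for C5-H1 at the saddle was 0.10 Å too long.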